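Which groups sit on or next to the reacting atoms of `[BH3-:8][NH3+:3].C[C@H](c1ccc(F)cc1)[CH:9]=[O:6]>>[BH2:8][NH2:3].C[C@H](c1ccc(F)cc1)[CH2:9][OH:6]`? The left side holds two molecules. In `[BH3-:8][NH3+:3]` boron B8 and nitrogen N3 are joined by a single bond. B8 carries three hydrogens, H8 among them, and N3 carries three, H3 among them. The drawing puts a formal minus charge on B8 and a formal plus charge on N3, and neither atom bears any carbon group.

And the other partner? In `C[C@H](c1ccc(F)cc1)[CH:9]=[O:6]` C9 is the carbon of an aldehyde group. It is doubly bonded to O6 and carries one hydrogen of its own. Its third neighbour is a stereocentre, a carbon that bears a methyl group, a hydrogen and a phenyl ring with fluorine in the para position. O6 has no other neighbour.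

The step drawn here, read from left to right, is a transfer of two hydrogens from an amine borane to a carbonyl group.

Which bonds must change? Two bonds break and two form, and each of the two moving hydrogens has its own pair. H3 starts on nitrogen and ends on oxygen: H3-N3 breaks and H3-O6 forms. H8 starts on boron and ends on carbon: B8-H8 breaks and H8-C9 forms. All four changes belong to the same step, with no intermediate drawn between the two sides.

What becomes of the aldehyde group? C9-O6 drops to a single bond. C9 now carries two hydrogens, its own and the former H8, and O6 carries the former H3, which gives the alcohol `C[C@H](c1ccc(F)cc1)[CH2:9][OH:6]`. The stereocentre next to C9 still bears its methyl group, its hydrogen and its fluorinated ring, and it is drawn with the same configuration on both sides.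

What becomes of the amine borane? It ends as `[BH2:8][NH2:3]`, with two hydrogens on B8 and two on N3. The formal charges of the left side are gone from both atoms. B8-N3 is drawn as a single line on both sides of the reaction.

How far have the four forming and breaking bonds come at the saddle point, and where does that place this step among its like?

Counted from the complex of the two partners, the energies are electronic, at B3LYP-D3(BJ)/def2-SVP in the gas phase; how far a bond has come is measured by the share made of its change in Wiberg bond order from end to end of the path. The step has a barrier of 8.4 kcal/mol and a reaction energy of -18.5 kcal/mol. The saddle point in numbers: H3-O6 1.37 Å (bond order 0.29), H8-C9 1.37 Å (bond order 0.44), H3-N3 1.15 Å (bond order 0.60) and B8-H8 1.38 Å (bond order 0.50).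

39%: so far, on the mean, the four forming and breaking bonds have come at the saddle point; over 235 steps of the class, computed alike, the median is 38%, and the middle eight tenths run from 34% to 40%: this step lies at the upper edge of that span, within a point of its end. Up to a reaction energy of -17.5 kcal/mol, their median, these steps make up the more downhill half, with saddle points at a median of 36%; the other half at 39%: in this class the bonds have come less far at the saddle points of the more downhill steps; this step is of the more downhill half. Three classes computed alike, in the order of their median reaction energies, each with that median and with the median of how far the bonds have come at its saddle points: 39 steps of the kind a ring closure of an N-imidoyl nitrile imine to a 4H-1,2,4-triazole: -50.8 kcal/mol, 11%; this step's own class, 235 steps: -17.5 kcal/mol, 38%; 79 steps of the kind a 1,3-dipolar cycloaddition of nitrous oxide to an alkene: +0.9 kcal/mol, 42%. Within 4 points of the median of this step's class: there lie eight of ten or more of its steps, and so much a next step of the class has to allow for; less far the more downhill that next step is. At the more reliable ωB97M-V/def2-TZVP the median reaction energy for the 1,3-dipolar cycloaddition of nitrous oxide to an alkene would be about -5 kcal/mol in place of +0.9 kcal/mol, so over half of the steps counted for it are downhill, not uphill.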